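`[BH3-:4][NH3+:8].Fc1ccc([C:3](C2CC2)=[O:6])cc1>>[BH2:4][NH2:8].Fc1ccc([C@H:3](C2CC2)[OH:6])cc1`

`[BH3-:4][NH3+:8].N#Cc1cccc([C:3](C2CC2)=[O:6])c1>>[BH2:4][NH2:8].N#Cc1cccc([C@@H:3](C2CC2)[OH:6])c1`

As drawn, from left to right, either reaction is a transfer of two hydrogens from an amine borane to a carbonyl group.

What stays the same in both: the amine borane and every change at the reacting atoms. The amine borane has B4 joined to N8, with a formal negative charge on B4, a formal positive charge on N8 and three hydrogens on each of the two atoms. H4 is one of those on B4, H8 one of those on N8. The other partner is a ketone in both reactions: C3 is the carbonyl carbon, double-bonded to O6, and it carries a cyclopropyl ring of three carbons and a substituted phenyl ring. H8-O6 forms and H4-C3 forms, while H8-N8 breaks and B4-H4 breaks. C3-O6 drops to a single bond. B4-N8 is drawn as a single bond on both sides.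

The one thing that differs is the aryl group, and it sits directly on C3, an atom that gains a bond. In the 4-fluorophenyl member the ring has a fluorine on the carbon opposite the one bonded to C3. In the 3-cyanophenyl member the ring has a cyano group, and one ring carbon separates its position from the one bonded to C3. Neither substituent sits on a reacting atom or next to one.

Both members give the same boron-nitrogen product, with two hydrogens apiece on B4 and N8 and no formal charges. The second product is a secondary alcohol: C3 holds the former H4, O6, the cyclopropyl ring and the aryl group, and O6 holds the former H8.

A barrier means, for both members, the height above the separated molecules; gaps of 1.0 kcal/mol or less are left uncalled; the barriers are told in electronic energy, in the gas phase; one set of geometries, from B3LYP-D3(BJ)/def2-SVP, serves both levels.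

At M06-2X/def2-TZVP, the 4-fluorophenyl member has a barrier of 7.1 kcal/mol and the 3-cyanophenyl member one of 5.9 kcal/mol, a gap of 1.2 kcal/mol with the 3-cyanophenyl member as the lower.

For the 4-fluorophenyl member the barrier at ωB97M-V/def2-TZVP is 8.9 kcal/mol, for the 3-cyanophenyl member it is 7.6 kcal/mol: the two lie 1.3 kcal/mol apart, and the 3-cyanophenyl member has the lower barrier.

From M06-2X/def2-TZVP to ωB97M-V/def2-TZVP the 4-fluorophenyl member's barrier moves by +1.8 kcal/mol and the 3-cyanophenyl member's by +1.7 kcal/mol; the gap between the two, counted as the 3-cyanophenyl member's barrier less the 4-fluorophenyl member's, changes from -1.2 kcal/mol to -1.3 kcal/mol, by 0.1 kcal/mol.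

Over 85 counted pairs, made of 88 reactions of this class, barriers move by 1.9 kcal/mol in the median, gaps by 0.2 kcal/mol, each taken without its sign; in eight of ten pairs the gap moves by 0.3 kcal/mol at most; where the gap is called at M06-2X/def2-TZVP, in 49 pairs, the order holds at ωB97M-V/def2-TZVP in 48, turns in none and is too close to call in 1; this pair is among those counted.

Should a further pair of this class come up, carry the gap over from M06-2X/def2-TZVP to ωB97M-V/def2-TZVP unchanged and allow 0.3 kcal/mol, which covers eight cases of ten; a barrier by itself moves by 1.9 kcal/mol in the median, at least twice as far as a gap (0.2 kcal/mol); how true either level is lies outside these numbers.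

This pair's own move of the gap, 0.1 kcal/mol, lies within the 0.3 kcal/mol of eight in ten; the 3-cyanophenyl member has the lower barrier at M06-2X/def2-TZVP and at ωB97M-V/def2-TZVP alike: the order holds.

How often such an estimate holds was counted on some computed cases of the class; for further cases it may hold less often.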